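I start with what the forecaster had in front of it. It saw the structures, the bonds that change, the level, the medium and what was asked. It saw no number of the calculation. So I take the same view, and I write the step down: `COC(=O)C[N+:8](=[CH2:9])[O-:5].CO[CH:4]=[CH2:7]>>COC(=O)C[N:8]1[CH2:9][CH2:7][C@@H:4](OC)[O:5]1`.

The step drawn here, read from left to right, is a 1,3-dipolar cycloaddition of a nitrone to an alkene.

Partner A is `[CH2:9]=[N+:8]([O-:5])CC(=O)OC`, which bears O5, N8 and C9, and partner B is `[CH2:7]=[CH:4]OC`, which bears C4 and C7.

Now I read the drawing. N8 carries a formal plus charge and O5 a formal minus charge. N8 is bonded to O5, to C9 and to a methylene that bears the ester group. C4 carries the methoxy group and is double bonded to C7. Two bonds form, C9-C7 and O5-C4. C9-N8 drops to a single bond, and C7-C4 drops to a single bond. The product ring holds five atoms: N8, C9, C7, C4 and O5. That much is plain from the structures.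

What would somebody expect from here? The forecaster reasoned that the methoxy group would donate into the double bond. It reasoned that the ester-bearing group on nitrogen would lower the acceptor orbital of the dipole. The forecaster expected the alkene to donate mostly from C7. It expected C9-C7 to be considerably advanced at the transition state, and it expected O5-C4 to lag. Each of the two bonds was given a guessed length on those grounds, with the one for C9-C7 the shorter. The forecaster reasoned that forming two sigma bonds at the expense of two pi bonds would be strongly exothermic, so it expected the transition state to sit on the early side. The barrier should be that of a fairly facile reaction between a nitrone without carbon substituents and an activated alkene.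

Now I go to the calculation. I check the saddle point, and it has a single imaginary frequency of 371i cm-1. Along the path the bonds change in one stage.

I take the carbon-carbon bond next. The optimised saddle point has a C9-C7 distance of 2.15 Å at the transition state. The forecast of 2.20 Å for C9-C7 was 0.05 Å too long, which counts as a hit.

Now the carbon-oxygen bond. Here I find an O5-C4 distance of 2.29 Å. The forecast of 2.45 Å for O5-C4 was 0.16 Å too long.

I want the far end of the path for scale. There the ring has a C9-C7 distance of 1.53 Å at the product end of the path and an O5-C4 distance of 1.41 Å.

What does the motion at the saddle point look like? In that mode, C9-C7 makes up 74% of the stretching of the two forming bonds in the imaginary mode, and O5-C4 makes up 26% of the stretching of the two forming bonds in the imaginary mode.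

How far have the bonds come? Bond orders are Wiberg bond orders in the IAO basis and charges are IAO charges, at B3LYP-D3(BJ)/def2-SVP. I read a bond order of 0.40 for C9-C7 at the transition state and a bond order of 0.25 for O5-C4. The bonds already present in the partners carry a bond order of 1.37 for C9-N8, a bond order of 1.50 for C7-C4 and a bond order of 1.19 for N8-O5. C9-C7 has made 40% of its change in bond order, and O5-C4 has made 25% of its change in bond order. On average the two forming bonds stand at 32% of their change in bond order. I also note a synchronicity of 0.78 at the transition state. The blind forecast that the transition state would be early holds: the saddle point is early.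

Which way does charge go? Partner B has given up 0.10 e of charge at the transition state, and partner A has taken up 0.10 e of charge at the transition state. The orbitals of the two partners stand beside that: the gap from the HOMO of partner B to the LUMO of partner A at B3LYP-D3(BJ)/def2-SVP, 5.2 eV, is smaller than the gap from the HOMO of partner A to the LUMO of partner B at B3LYP-D3(BJ)/def2-SVP, 7.0 eV.

I turn to energies now. The level is ωB97M-V/def2-TZVP//B3LYP-D3(BJ)/def2-SVP in the gas phase, the energies are given in enthalpy and a barrier is counted from the complex of the two partners, unless something else is named.

I fix the overall balance of the step. Between its two ends the calculation has a -37.2 kcal/mol reaction energy in enthalpy between the minima at the two ends of the path at ωB97M-V/def2-TZVP//B3LYP-D3(BJ)/def2-SVP in the gas phase.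

How is the cost divided at the saddle point? The electronic distortion energy of partner A at B3LYP-D3(BJ)/def2-SVP in the gas phase, 14.4 kcal/mol, is larger than that of partner B, 8.2 kcal/mol. Against that stands an electronic interaction energy of -18.6 kcal/mol between the two distorted partners at the transition state at B3LYP-D3(BJ)/def2-SVP in the gas phase.

The climb itself comes at the end. With the saddle point and the minima on both sides kept as optimised at B3LYP-D3(BJ)/def2-SVP, the barrier in enthalpy above the complex of the two partners in the gas phase comes to 9.3 kcal/mol at B3LYP-D3(BJ)/def2-SVP, 7.9 kcal/mol at PBE0-D3(BJ)/def2-SVP, 11.7 kcal/mol at ωB97X-D/def2-SVP, 13.5 kcal/mol at ωB97X-D/def2-TZVP and 11.9 kcal/mol at ωB97M-V/def2-TZVP. The blind forecast of 12.5 kcal/mol for the barrier in enthalpy above the complex of the two partners at ωB97M-V/def2-TZVP//B3LYP-D3(BJ)/def2-SVP in the gas phase was 0.6 kcal/mol too high, which counts as a hit.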